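What the forecaster could see was a pair of drawn structures, the list of bonds that change, and the method to be used; what stayed hidden was every energy, every distance and every bond order of the calculation. The reactant is `C[C:6]1=[C:9](O)C[C@@H:7](O)[C:5]1=O`, a five-membered carbocycle. Its ring holds the ketone carbon C5, the methyl-bearing C6, the hydroxyl-bearing C9, an unlabelled methylene carbon, and C7, which carries the second hydroxyl group. The product is `C[C:6](=[C:5]=O)[C@@:9]1(O)C[C@H:7]1O`, in which a three-membered ring made of C9, the methylene carbon and C7 carries a ketene side arm built from C6 and C5. Reading one drawing against the other, C7-C9 forms and C7-C5 breaks. C5-C6 rises to a double bond, and C9-C6 drops to a single bond. With labels the step reads `C[C:6]1=[C:9](O)C[C@@H:7](O)[C:5]1=O>>C[C:6](=[C:5]=O)[C@@:9]1(O)C[C@H:7]1O`. The reacting atoms C5, C6, C9 and C7 form a ring of four atoms at the transition state.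

The forecaster reasoned that the reactant has a conjugated enol and ketone in a relaxed ring, and it reasoned that the product gives these up for a small ring and a ketene. The step was therefore expected to cost energy on balance. The forecaster argued that a shift of this kind has no leaving group to assist it and that it would demand much reorganisation of bonds, so the barrier should be high. The forecaster inferred from the expected energy cost that the transition state would look like the product, that is, late. The forecaster pictured C7 bridging between its old and its new partner, with the breaking bond expected to be strongly stretched and the forming bond expected to stand close to its final length.

The geometry comes before the energies. In the optimised reactant the ring bond that is to be given up appears as C7-C5 measuring 1.54 Å at the reactant end of the path. At the saddle point the same contact is found as C7-C5 measuring 2.22 Å at the transition state. On this distance, the forecast of 2.15 Å for C7-C5 came out 0.07 Å too short, which counts as a hit. The new bond of the three-membered ring is the second distance to ask about, and the optimised saddle point has C7-C9 measuring 1.98 Å. The forecast of 1.80 Å for C7-C9 came out 0.18 Å too short. For reference, the finished cyclopropane shows C7-C9 measuring 1.52 Å at the product end of the path.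

How far each bond has changed is a question for bond orders, and a convention is needed: by bond order is meant the Wiberg bond order in the IAO basis, by charge the IAO charge, at B3LYP-D3(BJ)/def2-SVP. The saddle point shows a C7-C9 bond order of 0.40 at the transition state and a C7-C5 bond order of 0.31. Expressed as progress, C7-C9 has covered 43% of the way to its product bond order, and C7-C5 has covered 67% of the way to its product bond order. The two bonds that only change their order stand at a C5-C6 bond order of 1.55 and a C9-C6 bond order of 1.07. As a summary of the two bonds made and given up, the two forming and breaking bonds have made 55% of their change in bond order on average. The same analysis yields a synchronicity of 0.78 at the transition state, and the path has a single stage. Where the saddle point lies along the path can now be stated: the blind forecast that the transition state would be late does not hold: the transition state is central.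

The energies remain, and they too need a convention: barriers are counted from the minimum at the reactant end of the path; unless something else is named they are given in electronic energy, in the gas phase, at ωB97M-V/def2-TZVP//B3LYP-D3(BJ)/def2-SVP. Between the enol ketone and the cyclopropyl ketene the calculation finds a reaction energy of 45.0 kcal/mol in electronic energy between the minima at the two ends of the path at ωB97M-V/def2-TZVP//B3LYP-D3(BJ)/def2-SVP in the gas phase. The climb to the four-membered saddle point comes out as a barrier in electronic energy above the minimum at the reactant end of the path at ωB97M-V/def2-TZVP//B3LYP-D3(BJ)/def2-SVP in the gas phase that comes to 77.4 kcal/mol. Regarding that height, the blind forecast of 55.0 kcal/mol for the barrier in electronic energy above the minimum at the reactant end of the path at ωB97M-V/def2-TZVP//B3LYP-D3(BJ)/def2-SVP in the gas phase came out 22.4 kcal/mol too low.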